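Start with what sits where in `C[C:7]#[N+:4][CH2-:8].C[C:9](C)=[CH:3]C1CC1>>C[C:7]1=[N:4][CH2:8][C@@H:3](C2CC2)[C:9]1(C)C`. C7 carries a methyl group and a triple bond to N4. N4 holds the formal positive charge, and next to it stands C8, a methylene end with the formal negative charge. On the alkene, C9 bears two methyl groups, while C3 bears one hydrogen and a cyclopropyl group. As drawn, from left to right, this step is a 1,3-dipolar cycloaddition of a nitrile ylide to an alkene. Two bonds form, C7-C9 and C8-C3, while C9-C3 drops to a single bond and C7-N4 drops to a double bond. The product is a five-membered ring.

What would you expect from the structures alone? The forecaster reasoned that an alkene with only alkyl groups would not be pushed hard toward this dipole. It thought those alkyl groups would raise the alkene's empty orbital and slow the addition somewhat. The methyl groups and the cyclopropyl group were expected to add resistance as the new bonds formed. The forecaster expected a barrier above that of an unsubstituted alkene. For the overall change the forecaster reasoned that one carbon-carbon pi bond and a charge-separated ylide would give way to two new carbon-carbon sigma bonds and a neutral imine. It expected a strongly negative reaction energy, but it thought the new quaternary carbon at C9 and the new ring would eat some of that gain.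

So how high is the climb? The level is ωB97M-V/def2-TZVP//B3LYP-D3(BJ)/def2-SVP in the gas phase, the energies are given in electronic energy and a barrier is counted from the separated molecules, unless something else is named. The calculation gives a 10.1 kcal/mol barrier in electronic energy above the separated molecules at ωB97M-V/def2-TZVP//B3LYP-D3(BJ)/def2-SVP in the gas phase. For the climb, the blind forecast of 13.0 kcal/mol for the barrier in electronic energy above the separated molecules at ωB97M-V/def2-TZVP//B3LYP-D3(BJ)/def2-SVP in the gas phase lies 2.9 kcal/mol over the calculated value.

Now go from one kind of energy to the next. Zero-point energy comes in with a 10.9 kcal/mol barrier in electronic energy with zero-point energy above the separated molecules at ωB97M-V/def2-TZVP//B3LYP-D3(BJ)/def2-SVP in the gas phase. Enthalpy brings a 10.5 kcal/mol barrier in enthalpy above the separated molecules at ωB97M-V/def2-TZVP//B3LYP-D3(BJ)/def2-SVP in the gas phase. And free energy? There you find a 23.2 kcal/mol barrier in free energy (harmonic, 1 atm) above the separated molecules at ωB97M-V/def2-TZVP//B3LYP-D3(BJ)/def2-SVP in the gas phase. The barrier, counted from the separated molecules, rises by 13.1 kcal/mol when free energy (harmonic, 1 atm) takes the place of electronic energy at B3LYP-D3(BJ)/def2-SVP in the gas phase.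

What does the treatment of low modes after Grimme do? It gives each vibration an entropy between that of a harmonic oscillator and that of a free rotor, closer to the rotor the softer the vibration. With it you get a 23.9 kcal/mol barrier in free energy (low modes after Grimme, 1 atm) above the separated molecules at ωB97M-V/def2-TZVP//B3LYP-D3(BJ)/def2-SVP in the gas phase. Change the standard state and you have a 21.3 kcal/mol barrier in free energy (harmonic, 1 M) above the separated molecules at ωB97M-V/def2-TZVP//B3LYP-D3(BJ)/def2-SVP in the gas phase. The last one to note is a 22.0 kcal/mol barrier in free energy (low modes after Grimme, 1 M) above the separated molecules at ωB97M-V/def2-TZVP//B3LYP-D3(BJ)/def2-SVP in the gas phase.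

What does the level of theory do? Keeping the structures of the saddle point and of the minima on both sides as B3LYP-D3(BJ)/def2-SVP gave them, the barrier in electronic energy above the separated molecules in the gas phase is 7.3 kcal/mol at B3LYP-D3(BJ)/def2-SVP, 6.2 kcal/mol at B3LYP-D3(BJ)/6-31G(d), 9.9 kcal/mol at ωB97X-D/6-311+G(d,p), 9.1 kcal/mol at ωB97X-D/def2-SVP and 10.1 kcal/mol at ωB97M-V/def2-TZVP. How far does each one sit from the level of the geometry? Take them in turn. Set against B3LYP-D3(BJ)/def2-SVP, B3LYP-D3(BJ)/6-31G(d)//B3LYP-D3(BJ)/def2-SVP lowers the barrier, counted from the separated molecules, by 1.1 kcal/mol; both barriers are in electronic energy in the gas phase. Next, set against B3LYP-D3(BJ)/def2-SVP, ωB97X-D/def2-SVP//B3LYP-D3(BJ)/def2-SVP raises the barrier, counted from the separated molecules, by 1.8 kcal/mol; both barriers are in electronic energy in the gas phase. And finally, set against B3LYP-D3(BJ)/def2-SVP, ωB97X-D/6-311+G(d,p)//B3LYP-D3(BJ)/def2-SVP raises the barrier, counted from the separated molecules, by 2.6 kcal/mol; both barriers are in electronic energy in the gas phase.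

Where does the step lead? The step shows a reaction energy of -61.5 kcal/mol in electronic energy between the minima at the two ends of the path at B3LYP-D3(BJ)/def2-SVP in the gas phase. The same step carries a reaction energy of -71.1 kcal/mol in electronic energy between the minima at the two ends of the path at ωB97M-V/def2-TZVP//B3LYP-D3(BJ)/def2-SVP in the gas phase. The calculation also records a reaction energy of -76.5 kcal/mol in electronic energy between the separate, relaxed molecules of the two sides at ωB97M-V/def2-TZVP//B3LYP-D3(BJ)/def2-SVP in the gas phase. The blind forecast of -60.0 kcal/mol for the reaction energy in electronic energy between the separate, relaxed molecules of the two sides at ωB97M-V/def2-TZVP//B3LYP-D3(BJ)/def2-SVP in the gas phase lies 16.5 kcal/mol over the calculated value.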